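`COC(=O)[C:4](C#N)=[N+:8]=[N-:5].NC(=O)[CH:2]=[CH2:7]`

The bonds of this step change within a ring of five atoms, C4, N8, N5, C7 and C2. Three of them come from the diazo compound `COC(=O)[C:4](C#N)=[N+:8]=[N-:5]`, in which C4 carries a methyl ester group and a cyano group and N5 is the terminal nitrogen. The other two are the alkene carbons of `NC(=O)[CH:2]=[CH2:7]`, where C2 bears the carboxamide group and C7 is the methylene end. In the same step C4-C2 forms and N5-C7 forms, while C2-C7 and C4-N8 each drop to a single bond. The product `COC(=O)[C@:4]1(C#N)[N:8]=[N:5][CH2:7][C@@H:2]1C(N)=O` is a five-membered ring with two adjacent nitrogen atoms, and C4 and C2 are now stereocentres.

There is one saddle point here, yet how high is it? In which kind of energy is the height quoted, and from which starting point is it counted? A convention is needed before any figure is given: energies are given in electronic energy at ωB97M-V/def2-TZVP//B3LYP-D3(BJ)/def2-SVP in the gas phase, unless something else is named, and a barrier is counted from the separated molecules.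

Within that convention the calculation gives a barrier in electronic energy above the separated molecules at ωB97M-V/def2-TZVP//B3LYP-D3(BJ)/def2-SVP in the gas phase that comes to 16.7 kcal/mol. This is the bare value, and the kinds of energy can now be taken in turn. Zero-point energy is the vibrational energy that a molecule keeps even in its lowest quantum state. With that term included, the saddle point shows a barrier in electronic energy with zero-point energy above the separated molecules at ωB97M-V/def2-TZVP//B3LYP-D3(BJ)/def2-SVP in the gas phase that comes to 18.3 kcal/mol. The thermal terms come next, and the result is a barrier in enthalpy above the separated molecules at ωB97M-V/def2-TZVP//B3LYP-D3(BJ)/def2-SVP in the gas phase that comes to 17.5 kcal/mol. The step to free energy follows, where the computed value is a barrier in free energy (harmonic, 1 atm) above the separated molecules at ωB97M-V/def2-TZVP//B3LYP-D3(BJ)/def2-SVP in the gas phase that comes to 32.3 kcal/mol. What does another treatment of the low modes do to this figure? It leads to a barrier in free energy (low modes after Grimme, 1 atm) above the separated molecules at ωB97M-V/def2-TZVP//B3LYP-D3(BJ)/def2-SVP in the gas phase that comes to 32.7 kcal/mol. The standard state remains as the last setting of this series, and with it changed the same saddle point has a barrier in free energy (low modes after Grimme, 1 M) above the separated molecules at ωB97M-V/def2-TZVP//B3LYP-D3(BJ)/def2-SVP in the gas phase that comes to 30.8 kcal/mol.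

The question of the starting point is still open. From where else can the height of this saddle point be counted, and what does the bare quantity come to from there? The optimised structures yield a barrier in electronic energy above the complex of the two partners at ωB97M-V/def2-TZVP//B3LYP-D3(BJ)/def2-SVP in the gas phase that comes to 26.5 kcal/mol. For the free energy with the last settings of the series above, the corresponding figure is a barrier in free energy (low modes after Grimme, 1 M) above the complex of the two partners at ωB97M-V/def2-TZVP//B3LYP-D3(BJ)/def2-SVP in the gas phase that comes to 28.4 kcal/mol. How far apart do the two zeros lie at the level of the geometries themselves? There, counted from the complex of the two partners the barrier in electronic energy at B3LYP-D3(BJ)/def2-SVP in the gas phase is 13.3 kcal/mol higher than counted from the separated molecules. Keep basis-set superposition in mind: with a double-zeta basis, partners that sit close use each other's basis functions, so the complex and the saddle point both come out a few kcal/mol too low relative to the separated molecules.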